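`CC(C)[C@@H:1](C)[C:5](=O)[N:9]=[N+:8]=[N-:7]`

Bonds to make and break: C1-N9 forms, while C1-C5 and N9-N8 break. C5-N9 rises to a double bond, and N8-N7 ends up as the triple bond of a nitrogen molecule. All of this belongs to one reaction step, running from one reactant to two products. The whole thing with labels on: `CC(C)[C@@H:1](C)[C:5](=O)[N:9]=[N+:8]=[N-:7]>>CC(C)[C@@H:1](C)[N:9]=[C:5]=O.[N:8]#[N:7]`.

Starting material: `CC(C)[C@@H](C)C(=O)N=[N+]=[N-]`, or with labels `CC(C)[C@@H:1](C)[C:5](=O)[N:9]=[N+:8]=[N-:7]`. Reading it from the left, an isopropyl group is attached to C1, and C1 also carries a methyl group and one hydrogen. Its fourth substituent is C5, the carbonyl carbon. C5 has a double bond to its oxygen and a single bond to N9. From N9 the azide chain runs on through N8 to N7, with two double bonds as drawn, a formal plus charge on N8 and a formal minus charge on N7. The molecule is neutral overall.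

Products: the isocyanate `CC(C)[C@@H](C)N=C=O`, labelled `CC(C)[C@@H:1](C)[N:9]=[C:5]=O`, and the nitrogen molecule `[N:8]#[N:7]`, which holds N8 and N7. The isopropyl group, the methyl group and the hydrogen all stay on C1, and in the product N9 stands where C5 stood. C1 is a stereocentre in both drawings, and its configuration is drawn the same, with N9 written in the place of C5. C5 keeps its oxygen and now has N9 as its one other partner, so it is the central carbon of the chain that runs from N9 through C5 to the oxygen. Of the azide chain, N9 alone remains in the organic product.

As drawn, this reaction is a Curtius rearrangement; a card of that class is counted over 34 such reactions that we have computed ourselves, each with a path that joins its two ends; all of them start from an acyl azide in which a secondary carbon shifts (Curtius). A barrier counts from the minimum at the reactant end of the path; all energies are electronic, at ωB97M-V/def2-TZVP//B3LYP-D3(BJ)/def2-SVP in the gas phase. Eight of ten barriers of the card lie between 25.7 kcal/mol and 29.6 kcal/mol; the median is 26.5 kcal/mol. As an estimate for a member left out, the median of the others has a mean absolute error of 1.1 kcal/mol; for 79% of the members it lies within two kcal/mol. For this reaction the estimate, the median of the other members, is 26.6 kcal/mol. Its calculated barrier is 25.8 kcal/mol. This barrier lies at the lower edge of the span in which eight of ten of the card's barriers lie. At 0.8 kcal/mol too high, the estimate's miss is about as large as the card's mean error of 1.1 kcal/mol. At the saddle point, for C1-N9 eight of ten of the card's reactions have 2.19 Å to 2.26 Å, the card estimates 2.20 Å, and the calculation gives 2.20 Å; for C1-C5 eight of ten of the card's reactions have 1.60 Å to 1.64 Å, the card estimates 1.60 Å, and the calculation gives 1.60 Å; for N9-N8 eight of ten of the card's reactions have 1.75 Å to 1.81 Å, the card estimates 1.79 Å, and the calculation gives 1.79 Å. As judged by how far its bonds have changed, the saddle point is early.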